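Start with the groups on the reacting atoms, all of them there in the drawing: `C[C:2](=[O:3])[N:4](Cc1ccccc1)[SiH3:6]>>C/[C:2]([O:3][SiH3:6])=[N:4]\Cc1ccccc1`. The step drawn here, read from left to right, is a 1,3-shift of a silyl group from nitrogen to oxygen. What is the left-hand molecule? It is an amide: C2 carries a methyl group, a double bond to O3 and a single bond to N4. What sits on N4? You find three partners there: C2, a benzyl group attached through its methylene carbon, and the silicon Si6, which bears three hydrogens. O3 has C2 as its one partner. Now the right-hand molecule, a silyl imidate. Here O3 links C2 to Si6, and Si6 again bears three hydrogens. N4 has two partners, C2 and the benzyl methylene carbon. C2 bears the methyl group, O3 and N4. Which bond is new on the product side? Si6-O3 forms. Which one is gone? Si6-N4 breaks. What about the chain O3, C2, N4 between them? N4-C2 rises to a double bond, and C2-O3 drops to a single bond. The two levels differ in how the energy is computed, not in the structures: the geometries are those of B3LYP-D3(BJ)/def2-SVP; a reaction energy is the difference between the reactant and the product, each at its lowest located minimum; the energies are electronic, in the gas phase. At B3LYP-D3(BJ)/def2-SVP this step's reaction energy is 6.8 kcal/mol; at ωB97M-V/def2-TZVP it is 4.5 kcal/mol, a shift of -2.3 kcal/mol. Among the 198 steps counted for this class, shifts run from -2.9 kcal/mol to -1.3 kcal/mol in eight cases of ten, with a median of -1.7 kcal/mol; this step is among those counted and lies inside that span. For a further step of this class, take 1.7 kcal/mol off the value at B3LYP-D3(BJ)/def2-SVP, and the result estimates that step's reaction energy at ωB97M-V/def2-TZVP, give or take 1.2 kcal/mol, that span's farthest reach from its median; it is the shift's spread that the margin measures: how near either level comes to the true value is another matter. For this step the rule yields 6.8 kcal/mol less 1.7 kcal/mol, that is 5.1 kcal/mol; the value computed at ωB97M-V/def2-TZVP is 4.5 kcal/mol, a gap of 0.6 kcal/mol, inside the margin.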